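Consider the rearrangement `C[N:9](CO)[O:8][CH:6](C)C>>C[N+:9](CO)([O-:8])[CH:6](C)C`, in which one molecule gives one molecule. How high is the barrier, and what is the reaction energy? Barriers are counted from the reactant as the data set optimised it on its own; unless something else is named they are given in electronic energy, in the gas phase, at B3LYP-D3/TZVP. The saddle point and the energies, at B3LYP-D3/TZVP, come from the RGD1 data set, which assigned the saddle point to this reaction with a trained classifier and reports no path followed from it at a DFT level; ours, on the data set's geometries, are the bond orders and charges, at B3LYP-D3(BJ)/def2-SVP.

The solution begins with the drawn structures. In the reactant, N9 carries a methyl group, a hydroxymethyl group and O8, and O8 in turn carries the isopropyl carbon C6. In the product, N9 holds four substituents: the methyl group, the hydroxymethyl group, O8 and C6. N9 then bears a formal positive charge and O8, bonded to nitrogen alone, a formal negative charge. The bond between N9 and O8 is drawn single on both sides. Two bonds therefore change: C6-O8 breaks and C6-N9 forms. The isopropyl group is bonded to oxygen on one side of the equation and to the neighbouring nitrogen on the other.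

What kind of transition state does this demand? C6 has to be within reach of both O8 and N9, which are bonded to each other, so the reacting atoms form a ring of three atoms. How far does C6 stand from each of its two partners there? The calculation gives 2.01 Å for C6-N9 and 2.05 Å for C6-O8 at the transition state.

How far has each bond changed in that picture? Here by bond order is meant the Wiberg bond order in the IAO basis, by charge the IAO charge, at B3LYP-D3(BJ)/def2-SVP on the data set's geometries. The calculation gives a bond order of 0.36 for C6-N9 at the transition state and a bond order of 0.33 for C6-O8. On how far each has come: C6-N9 stands at 39% of its change in bond order, and C6-O8 stands at 68% of its change in bond order. On the comparison of the two: C6-O8 is further along than C6-N9 at the transition state. Where does the saddle point lie overall? By the calculation, the two forming and breaking bonds have made 53% of their change in bond order on average at the transition state, and the saddle point is central.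

The product is drawn with separated formal charges. How is the charge spread over the three ring atoms at the saddle point? The calculation finds a charge of -0.63 e on O8 at the transition state, a charge of 0.16 e on C6 and a charge of -0.03 e on N9.

What does it cost to hold C6 between two atoms with both bonds partial? For the forward direction the calculation gives a 67.4 kcal/mol barrier in electronic energy at B3LYP-D3/TZVP in the gas phase (above the reactant as the data set optimised it on its own). How does the product, with its formal charges, compare in energy with the neutral reactant? The calculation gives a reaction energy in electronic energy at B3LYP-D3/TZVP in the gas phase (between the molecules of the two sides, each as the data set optimised it on its own) that comes to 9.9 kcal/mol. And the way back, from nitrogen to oxygen? For that direction the calculation gives a reverse barrier of 57.5 kcal/mol in electronic energy at B3LYP-D3/TZVP in the gas phase (above the product as the data set optimised it on its own).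

The answer: a barrier of 67.4 kcal/mol in electronic energy at B3LYP-D3/TZVP in the gas phase (above the reactant as the data set optimised it on its own); a reaction energy of 9.9 kcal/mol in electronic energy at B3LYP-D3/TZVP in the gas phase (between the molecules of the two sides, each as the data set optimised it on its own).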